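`CC(C)[C:9]#[N+:6][O-:7].C[C:5]#[CH:8]>>CC(C)[c:9]1[n:6][o:7][cH:8][c:5]1C`

`Fc1ccc([C:9]#[N+:6][O-:7])cc1.C[C:5]#[CH:8]>>C[c:5]1[c:9](-c2ccc(F)cc2)[n:6][o:7][cH:8]1`

Read from left to right, both reactions drawn here are of one class: each is a 1,3-dipolar cycloaddition of a nitrile oxide to an alkyne.

The single change between the two structures is the group on C9: an isopropyl group in the isopropyl member, and in the 4-fluorophenyl member a 4-fluorophenyl group, joined to C9 through the ring carbon para to the fluorine. The rest of the two drawings is the same. Each nitrile oxide carries the chain C9, N6, O7, with C9 triply bonded to N6, a formal positive charge on N6 and a formal negative charge on O7. The partner in both reactions is propyne, whose triple bond runs between C5, which bears the methyl group, and C8, the terminal carbon with its hydrogen. Two bonds form, C9-C5 and O7-C8, and they join the two molecules into a ring. No bond is drawn as breaking outright: C9-N6 and C5-C8, triple in the reactants, stand as ring bonds in the products. The changed group sits on C9, an atom that gains a bond. Each product is an isoxazole, a five-membered ring of C9, N6, O7, C8 and C5. In it C5 keeps the methyl group, C8 keeps its hydrogen, and C9 keeps the isopropyl or 4-fluorophenyl group.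

For either member a barrier is the height above the separated molecules; the level and the medium stay the same throughout: B3LYP-D3(BJ)/def2-SVP, in the gas phase; the geometries come from B3LYP-D3(BJ)/def2-SVP for both kinds of energy, the harmonic frequencies from the same level; at 1.0 kcal/mol or less a gap counts as too close to call; the free energies are for 298.15 K, each molecule taken as an ideal gas at 1 atm; two freely moving molecules have become one body at the saddle point, which trades translation and rotation for vibration, and the free energy counts this trade where the electronic energy does not.

The isopropyl member's barrier stands at 12.7 kcal/mol and the 4-fluorophenyl member's at 13.0 kcal/mol in electronic energy; the gap, 0.3 kcal/mol, is too close to call.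

For the isopropyl member the barrier in free energy is 25.1 kcal/mol, for the 4-fluorophenyl member it is 23.9 kcal/mol: the two lie 1.2 kcal/mol apart, and the 4-fluorophenyl member has the lower barrier.

Between electronic energy and free energy the two barriers move by +12.4 kcal/mol (the isopropyl member) and +10.9 kcal/mol (the 4-fluorophenyl member); taken as the 4-fluorophenyl member's barrier less the isopropyl member's, the gap is +0.3 kcal/mol in electronic energy and -1.2 kcal/mol in free energy, a move of 1.5 kcal/mol.

Among 101 counted pairs that 82 reactions of the class form, barriers move by 12.2 kcal/mol in the median, gaps by 0.7 kcal/mol, each taken without its sign; in eight of ten pairs the gap moves by 1.2 kcal/mol at most; of the 51 pairs whose gap is called in electronic energy, the order is kept in free energy by 39, turned round by none and too close to call for 12; the count holds this pair too.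

Should a further pair of this class come up, the gap in electronic energy carries over to free energy as it is, within 1.2 kcal/mol in eight cases of ten; the barriers themselves move at least twice as far: 12.2 kcal/mol in the median against 0.7 kcal/mol; what is counted is how the change of the kind of energy carries through a pair, not the error of the harmonic treatment.

With 1.5 kcal/mol, the move of this pair's gap lies beyond the 1.2 kcal/mol that eight of ten keep; in electronic energy the two are too close to call; in free energy the 4-fluorophenyl member has the lower barrier.

How often such an estimate holds was counted on some computed cases of the class; for further cases it may hold less often.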